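Take the reaction as drawn: `c1ccc([C:9]2=[CH:1][C@@H:8]3O[C@H:3]2[CH:5]=[CH:7]3)nc1>>[CH:7]#[CH:5].c1ccc(-[c:9]2[cH:3]o[cH:8][cH:1]2)nc1`. One group beyond hydrogen stands on the reacting carbons: a pyridine ring on C9, joined through the ring carbon next to the pyridine nitrogen. C1, C3, C5, C7 and C8 each carry one hydrogen, and the ring oxygen is bonded to C3 and C8. As drawn, from left to right, this step is a retro-Diels-Alder loss of an alkyne from a 7-oxanorbornadiene to a furan.

The starting molecule, `[CH:7]1=[CH:5][C@@H:3]2O[C@H:8]1[CH:1]=[C:9]2c1ccccn1`, has a six-membered carbon ring spanned by a single oxygen atom, and that oxygen divides the skeleton into two five-membered rings. C3 and C8 are the bridgehead carbons. Each is bonded to the oxygen, and two carbon bridges run between them. One bridge holds the double bond C9-C1, with the pyridine ring at its C9 end. The other holds the double bond C7-C5, which has hydrogen alone on both ends.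

Two bonds break: C3-C5 breaks and C8-C7 breaks. No new link forms between atoms that were apart in the reactant. The unit of C5 and C7 leaves with its two hydrogens as acetylene, `[CH:7]#[CH:5]`, and C7-C5 rises to a triple bond. In the part that stays, C3-C9 rises to a double bond, C1-C8 rises to a double bond, and C9-C1 drops to a single bond. The five-membered ring holding the oxygen, C3, C9, C1 and C8 is now the furan, `c1ccc(-[c:9]2[cH:1][cH:8]o[cH:3]2)nc1`, with its pyridine ring on C9 and one hydrogen each on C1, C3 and C8.

On geometries from B3LYP-D3(BJ)/def2-SVP throughout: electronic energies in the gas phase, with barriers from the reactant at its lowest located minimum. Between B3LYP-D3(BJ)/def2-SVP and B3LYP-D3(BJ)/def2-TZVP this step's barrier moves by -1.5 kcal/mol: from 36.6 kcal/mol to 35.1 kcal/mol. Its class, 153 steps computed alike, has a median of -1.6 kcal/mol for that change, with eight of ten from -2.4 kcal/mol to -1.2 kcal/mol: this step lies inside that span. What to allow for on a next step of this class computed alike: 0.8 kcal/mol around the barrier at B3LYP-D3(BJ)/def2-SVP with the class's median added, as in eight of ten or more of these steps. For this step too the sum came within the allowance: 35.0 kcal/mol, 0.1 kcal/mol from its barrier at B3LYP-D3(BJ)/def2-TZVP.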